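Take the drawing and read the groups around the reacting atoms: `Cc1nc2n(c(CCC)nc2c(C)c1)Cc1ccc(cc1)C1=C([C:8](c2ccccc12)=[CH2:6])C(O)=O.[CH:5]1CCCCC1>>C1CCC[CH:5](C1)[CH2:6][C:8]1c2ccccc2C(=C1C(=O)O)c1ccc(Cn2c(nc3c2nc(cc3C)C)CCC)cc1`. What sits on them? C6 is a bare methylene carbon, carrying two hydrogens and doubly bonded to C8. C8 is a ring carbon with two further neighbours: a carbon of the fused benzene ring, and the ring carbon that carries the carboxylic acid group. That acid-bearing carbon is double-bonded to another ring carbon, which bears the substituted phenyl ring. On the other partner, C5 is the radical carbon of the cyclohexyl ring, with one hydrogen and two ring methylene neighbours.

As drawn, the step is an addition of a carbon radical to the unsubstituted end of a vinyl arene.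

What must change, then? One bond forms, C6-C5, and C6-C8 falls to a single bond. In the product, as drawn, C8 is the radical carbon. You now have three open questions. How far apart are C6 and C5 at the saddle? What has happened to C6-C8 there? And what does the step cost?

Take the new bond: the calculation gives a C6-C5 distance of 2.54 Å at the saddle point, against a C6-C5 distance of 1.55 Å at the product end. Now look at the other bond, where you can set three pictures side by side: a C6-C8 distance of 1.33 Å in the path's first minimum, a C6-C8 distance of 1.34 Å in the transition structure and a C6-C8 distance of 1.49 Å at the product end of the path.

For the energies, note the setting: gas-phase electronic energy, with barriers counted from the two partners' complex. A neural network potential named OrbMol v2 yielded the energies and coordinates. How high is the climb? The calculation puts it at a 2.8 kcal/mol barrier. And where does the step land? You arrive at a -40.2 kcal/mol reaction energy between the two end minima. The barrier counts from one arrangement and conformer of the partners, and a lower one is not ruled out. The potential mimics ωB97M-V with def2-TZVPD.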